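`C/[N:1]=[C:6](\c1cccc([N+](=O)[O-])c1)[N:5]=[N+:4]=[N-:3]>>C[n:1]1[c:6](-c2cccc([N+](=O)[O-])c2)[n:5][n:4][n:3]1`

`C/[N:1]=[C:6](\C(F)F)[N:5]=[N+:4]=[N-:3]>>C[n:1]1[c:6](C(F)F)[n:5][n:4][n:3]1`

The pair shown is made of two reactions of a single class: from left to right as drawn, an azide-tetrazole ring closure each time.

What stays the same in both reactions is the chain that reacts: N1 carries a methyl group and is double-bonded to C6, and C6 is joined to N5, the inner end of the azide chain of N5, N4 and N3. This open chain stands on the left-hand side of both the 3-nitrophenyl member and the difluoromethyl member, with a formal plus charge on N4 and a formal minus charge on N3. The right-hand side of each has a five-membered ring of N1, C6, N5, N4 and N3, four nitrogens and one carbon, and the two formal charges are gone. The right-hand side has one bond that the left-hand side lacks: N1-N3 forms and closes the ring. No atom leaves, and no link between two atoms is cut. Written with localised bonds, N1-C6 and N5-N4 each drop to a single bond and C6-N5 rises to a double bond.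

The one group that is changed sits on C6 on both sides, directly on an atom whose bonds change; on the right-hand side, that atom is the ring carbon between N1 and N5. The 3-nitrophenyl member has a benzene ring there, joined to C6 through one ring carbon, and its nitro group stands further off, at the meta position of that ring. The difluoromethyl member has a single carbon there, bearing two fluorines and one hydrogen.

The four reaction energies are electronic energies, computed at B3LYP-D3(BJ)/def2-SVP; which member has the lower, that is the more negative, reaction energy is said only for differences above 1.0 kcal/mol; both reaction energies are defined alike: the difference between the reactant and the product, each at its lowest located minimum, with the left-hand side subtracted; in the solvent model no structure is relaxed again: reactants and products stand as optimised in the gas phase.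

In the gas phase, -18.1 kcal/mol is computed as the reaction energy of the 3-nitrophenyl member, -17.1 kcal/mol as that of the difluoromethyl member; the two differ by 1.0 kcal/mol: too close to call.

The reaction energies in a conductor-like polarizable continuum model of acetonitrile are -23.6 kcal/mol (the 3-nitrophenyl member) and -22.4 kcal/mol (the difluoromethyl member): the 3-nitrophenyl member is lower in reaction energy by 1.2 kcal/mol.

Run the difluoromethyl member's reaction forwards and the 3-nitrophenyl member's backwards, on paper: the energy of that exchange is the difluoromethyl member's reaction energy less the 3-nitrophenyl member's.

The 3-nitrophenyl member's reaction energy shifts by -5.5 kcal/mol between the gas phase and the conductor-like model of acetonitrile; the difluoromethyl member's shifts by -5.3 kcal/mol; the difference between the two changes by 0.2 kcal/mol, from +1.0 kcal/mol to +1.2 kcal/mol.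

Within the class (217 counted pairs from 176 reactions), 0.4 kcal/mol is the median size of a difference's change, 5.8 kcal/mol that of a reaction energy's shift; in eight pairs out of ten the change is 0.7 kcal/mol or less; for the 57 pairs that can be ranked in the gas phase, the ranking in the conductor-like model of acetonitrile is the same in 43, reversed in none and too close to call in 14; this pair was itself counted.

On a further pair from this class, no correction is applied: the difference in the gas phase is taken over in the conductor-like model of acetonitrile, and eight times out of ten that misses by 0.7 kcal/mol or less; the ranking is kept in 43 of 57 ranked pairs; single reaction energies are shifted at least twice as much, 5.8 kcal/mol against 0.4 kcal/mol in the median; the 0.7 kcal/mol reflects how the differences scatter, not how accurate the continuum model is.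

This pair's own difference changes by 0.2 kcal/mol between the two settings, within the rule's 0.7 kcal/mol; and a ranking is possible in the conductor-like model of acetonitrile (the 3-nitrophenyl member lower) but not in the gas phase.

How often such an estimate holds was counted on some computed cases of the class; for further cases it may hold less often.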